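The bonds to be made and broken stand in the reaction as drawn, `O=C1CC[N+:4](=[CH2:7])[N-:9]1.CS[C:8]#[C:5]C>>CS[C:8]1=[C:5](C)[N:9]2C(=O)CC[N:4]2[CH2:7]1`. The step drawn here, read from left to right, is a 1,3-dipolar cycloaddition of an azomethine imine to an alkyne.

What does the ring molecule bring? The molecule `O=C1CC[N+:4](=[CH2:7])[N-:9]1` is a five-membered ring of a carbonyl carbon, two methylene carbons, N4 and N9. N4 carries the positive charge and a double bond to the exocyclic methylene carbon C7. N9 carries the negative charge and is bonded to N4 and to the carbonyl carbon.

What does the other molecule bring? In `CS[C:8]#[C:5]C` a triple bond joins C8 and C5. C8 bears a methylthio group, and C5 bears a methyl group.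

Which bonds change? Two bonds form: C7-C8 and N9-C5. C7-N4 drops to a single bond, and the triple bond C8-C5 becomes a double bond. No bond is broken outright.

What is new in `CS[C:8]1=[C:5](C)[N:9]2C(=O)CC[N:4]2[CH2:7]1`? A second five-membered ring, made of C7, C8, C5, N9 and N4, shares the nitrogen-nitrogen bond with the original ring. C7 is a methylene carbon between N4 and C8, and neither nitrogen carries a formal charge.

The geometries come from B3LYP-D3(BJ)/def2-SVP; the barriers, electronic energies in the gas phase, count from the separated molecules. The barrier of this step: 12.0 kcal/mol at B3LYP/def2-SVP; 2.8 kcal/mol at B3LYP-D3(BJ)/def2-SVP; the move, -9.2 kcal/mol. In its class the 392 steps computed alike have a median move of -8.6 kcal/mol; the middle eight tenths reach from -10.1 kcal/mol to -7.3 kcal/mol: this step lies inside that span. For a next step of this class computed alike: add the class's median to the barrier at B3LYP/def2-SVP and allow for 1.5 kcal/mol: in eight of ten or more of these steps the sum lay that near the barrier at B3LYP-D3(BJ)/def2-SVP. This step's own barriers, 12.0 kcal/mol at B3LYP/def2-SVP and 2.8 kcal/mol at B3LYP-D3(BJ)/def2-SVP, differ by 9.2 kcal/mol; adding the median gives 3.4 kcal/mol and leaves 0.6 kcal/mol: within the allowance. This step is one of the 392 steps counted.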